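The forecaster could see the drawn structures, the bonds that change, the level, the medium and the question; it could see no number from the calculation. We put on the board only what it had: `C[Si](C)(C)Oc1cnc[c:5]([N:7]=[N+:4]=[N-:3])[n:6]1>>C[Si](C)(C)Oc1cnc[c:5]2[n:7][n:4][n:3][n:6]12`.

As drawn, from left to right, this step is an azide-tetrazole ring closure.

Let us read the drawing slowly. The starting ring has six atoms, two of them nitrogens set opposite each other. C5 carries the azide arm, whose atoms run N7, N4, N3 outward, with the formal positive charge on N4 and the formal negative charge on N3. N6 is the ring nitrogen beside C5, and on its other side stands the carbon that bears the trimethylsiloxy group. In the product N3 is joined to N6: N6-N3 forms in this step. The drawn product has a five-membered ring fused to the six-membered ring.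

What would someone with only this drawing say? The forecaster pictured N3 swinging toward N6 while the azide arm bends. It reasoned that the electron-poor ring would make N3 a willing acceptor and would leave N6 a weaker nucleophile. It expected the siloxy oxygen to push density toward N6 and to repair part of that loss. The climb should also have to pay for bending the straight arm and for loosening its delocalised electrons. The forecaster assumed that the stabilisation of the new ring would arrive only past that cost. The forecaster judged the barrier from these costs. At the saddle point it pictured the new bond only partly made and the arm bent but still unfinished in its reorganisation. The forecaster judged the forming bond to lie close to midway in its geometric progress. The forecaster concluded that the saddle point would be central.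

Now the calculation, and we take the height of the climb. Here the level is ωB97M-V/def2-TZVP//B3LYP-D3(BJ)/def2-SVP in the gas phase, energies are told in electronic energy and a barrier is measured from the minimum at the reactant end of the path, save where something else is named. The closure costs a 24.1 kcal/mol barrier at ωB97M-V/def2-TZVP//B3LYP-D3(BJ)/def2-SVP in the gas phase, in electronic energy, above the minimum at the reactant end of the path. The blind forecast of 21.0 kcal/mol for the barrier in electronic energy above the minimum at the reactant end of the path at ωB97M-V/def2-TZVP//B3LYP-D3(BJ)/def2-SVP in the gas phase lies 3.1 kcal/mol under the calculated value. Setting the two ends of the path side by side, we have a 3.5 kcal/mol reaction energy at ωB97M-V/def2-TZVP//B3LYP-D3(BJ)/def2-SVP in the gas phase, in electronic energy, between the minima at the two ends of the path.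

Next the forming bond itself. The path ends with N6-N3 measuring 1.35 Å at the product end of the path, and we look back to N6-N3 measuring 1.89 Å at the transition state. The forecast of 2.00 Å for N6-N3 is 0.11 Å longer than the calculated value and counts as a hit.

We turn to the bonds as a set. The bond orders are of Wiberg's kind, in the IAO basis and the charges are IAO charges, at B3LYP-D3(BJ)/def2-SVP. How far has each come at the top of the path? On the board we note N6-N3 with a bond order of 0.52 at the transition state, next to C5-N7 with a bond order of 1.20 and N4-N3 with a bond order of 2.00. N6-N3 stands at 43% of its change in bond order. The two nitrogens that meet carry charges as well. We write -0.35 e on N6 at the reactant end of the path beside -0.19 e on N6 at the transition state. For the other partner we write -0.14 e on N3 at the reactant end of the path beside -0.10 e on N3 at the transition state. The path runs in one stage. What of the look of the saddle point as a whole? The blind forecast that the transition state would be central holds: the saddle point is central.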